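`CC(=O)OC[C:7](=[O:1])[CH:4]=[C:5]=[O:6].[CH:2]#[CH:9]>>CC(=O)OC[c:7]1[o:1][cH:2][cH:9][c:5](=[O:6])[cH:4]1`

`CC[C:7](=[O:1])[CH:4]=[C:5]=[O:6].[CH:2]#[CH:9]>>CC[c:7]1[o:1][cH:2][cH:9][c:5](=[O:6])[cH:4]1`

The pair shown is made of two reactions of a single class: each time, from left to right as drawn, a [4+2] cycloaddition of an alpha-oxoketene with an alkyne to a 4H-pyran-4-one.

The single change between the two structures is the group on C7: the acetoxymethyl member carries an acetoxymethyl group there, the ethyl member an ethyl group. On the left-hand side of each reaction stand two molecules. One is the alpha-oxoketene, in which C7 is a ketone carbon double-bonded to O1 and joined to C4, and C4 is double-bonded to the ketene carbon C5, which carries O6. The other is the alkyne, with its triple bond C2-C9. On the right-hand side of each stands one molecule, a pyranone with a six-membered ring. That ring runs O1, C2, C9, C5, C4, C7 and back to O1, with O6 as the ketone oxygen on C5. Two bonds are new in both members: O1-C2 and C5-C9. No pair of atoms loses its bond altogether: O1-C7 drops to a single bond, C4-C5 drops to a single bond, and the triple bond C2-C9 drops to a double bond, while C7-C4 rises to a double bond. The changed group sits directly on C7, an atom whose bonds change: on the left on the ketone carbon, on the right on the ring carbon between O1 and C4.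

Only the medium changes; the reaction energies stay electronic and at B3LYP-D3(BJ)/def2-SVP; right-hand side less left-hand side, taken between the separate, relaxed molecules of the two sides: that is either member's reaction energy; in the solvent model no structure is relaxed again: reactants and products stand as optimised in the gas phase; lower means further towards the negative; at 1.0 kcal/mol or less apart, two reaction energies are too close to call.

For the reaction energy in the gas phase the calculation returns -61.4 kcal/mol for the acetoxymethyl member and -64.2 kcal/mol for the ethyl member; the ethyl member's reaction energy is the lower of the two, by 2.8 kcal/mol.

In a conductor-like polarizable continuum model of toluene, -61.1 kcal/mol is computed as the reaction energy of the acetoxymethyl member, -63.6 kcal/mol as that of the ethyl member: the ethyl member is lower in reaction energy by 2.5 kcal/mol.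

The difference, the ethyl member's reaction energy less the acetoxymethyl member's, is itself a reaction energy: that of a formal exchange, the ethyl member's reaction run forwards and the acetoxymethyl member's run backwards.

Putting the conductor-like model of toluene in place of the gas phase shifts the acetoxymethyl member's reaction energy by +0.3 kcal/mol and the ethyl member's by +0.6 kcal/mol: the difference goes from -2.8 kcal/mol to -2.5 kcal/mol, a change of 0.3 kcal/mol.

For this class the count runs over 335 pairs, which draw on 231 reactions: one reaction energy shifts by 0.6 kcal/mol and a pair's difference by 0.2 kcal/mol (median sizes); in eight pairs out of ten the difference changes by 0.5 kcal/mol at most; 218 pairs can be ranked in the gas phase, and in the conductor-like model of toluene the ranking is unchanged in 208, reversed in none and lost, as too close, in 10; this pair is one of the pairs counted for the class.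

On a further pair from this class, the difference in the gas phase is kept as the estimate in the conductor-like model of toluene, with 0.5 kcal/mol either way covering eight cases out of ten; of the 218 ranked pairs the ranking survives in 208; a difference changes by 0.2 kcal/mol in the median, a reaction energy on its own shifts by 0.6 kcal/mol: at least twice as much; the 0.5 kcal/mol reflects how the differences scatter, not how accurate the continuum model is.

In this pair the difference changes by 0.3 kcal/mol, within the rule's 0.5 kcal/mol; the ethyl member stays the lower member, in the gas phase and in the conductor-like model of toluene.

How often such an estimate holds was counted on some computed cases of the class; for further cases it may hold less often.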